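How high is the barrier for `C[C@@H:5]1[C:7](c2ccc(Cl)cc2)=[CH:9][CH2:1][S:8]1(=O)=O>>C/[CH:5]=[C:7](\c1ccc(Cl)cc1)[CH:9]=[CH2:1].O=[S:8]=O`, and what does the transition state look like?

On seeing these structures, the forecaster thought of the methyl group on C5. It reasoned that the methyl group made C5 a secondary carbon and that C5-S8 should be the weaker of the two carbon-sulfur bonds.

Before we follow that thought, let us settle what the drawing itself says. As drawn, from left to right, this step is a cheletropic loss of sulfur dioxide from a 3-sulfolene to a diene. Read the left side atom by atom, as you would with any ring. The ring has five members: S8, C5, C7, C9 and C1. C5 and C1 are the two ring carbons bonded to sulfur, and C7 and C9 lie between them. S8 carries two oxygen atoms. C5 carries the methyl group and one hydrogen, C7 carries the chlorophenyl ring and is doubly bonded to C9, and C1 is a methylene group.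

Now go to the right side. C5-S8 breaks and C1-S8 breaks. The sulfur atom departs with its two oxygen atoms as `O=S=O`. C5-C7 rises to a double bond, C9-C1 rises to a double bond, and C7-C9 drops to a single bond. The four ring carbons become the chain of the diene `C=C/C(=C/C)c1ccc(Cl)cc1`, and the methyl group and the chlorophenyl ring stay where they were. The question for the rest of this answer is how much of each of these changes is present at the top of the climb.

Back to the forecaster's line of thought. The forecaster reasoned that a weaker C5-S8 would stretch further at the saddle point. It expected C5-S8 to be the longer of the two there, with C1-S8 somewhat shorter. The aryl ring on C7 was thought to stabilize the developing diene. The forecaster judged that the methyl and aryl groups would bring the barrier a little under that of the unsubstituted system. It pictured an early transition state, with the diene geometry only partly formed.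

Now the calculation. Barriers are counted from the minimum at the reactant end of the path; unless something else is named they are given in electronic energy, in the gas phase, at ωB97M-V/def2-TZVP//B3LYP-D3(BJ)/def2-SVP. The structure at the top of the path has a single imaginary frequency of 293i cm-1. The climb to that structure comes to a barrier of 32.7 kcal/mol in electronic energy above the minimum at the reactant end of the path at ωB97M-V/def2-TZVP//B3LYP-D3(BJ)/def2-SVP in the gas phase. The blind forecast of 31.0 kcal/mol for the barrier in electronic energy above the minimum at the reactant end of the path at ωB97M-V/def2-TZVP//B3LYP-D3(BJ)/def2-SVP in the gas phase lies 1.7 kcal/mol under the calculated value and counts as a hit.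

Next, take the two bonds to sulfur one at a time. Start with the bond at the methyl-bearing carbon. The optimised structures have C5-S8 measuring 1.86 Å at the reactant end of the path and C5-S8 measuring 2.20 Å at the transition state. The forecast of 2.45 Å for C5-S8 is 0.25 Å longer than the calculated value.

Then comes the bond at the methylene end. Here the geometry shows C1-S8 measuring 1.84 Å at the reactant end of the path and C1-S8 measuring 2.39 Å at the transition state. The forecast of 2.30 Å for C1-S8 is 0.09 Å shorter than the calculated value and counts as a hit. Set side by side, C5-S8 at the transition state, 2.20 Å, is shorter than C1-S8, 2.39 Å. The blind forecast that C5-S8 would be the longer of the two does not hold.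

To follow the bonds beyond their lengths we need one convention. By bond order is meant the Wiberg bond order in the IAO basis, by charge the IAO charge, at B3LYP-D3(BJ)/def2-SVP. The two bonds to sulfur carry a C5-S8 bond order of 0.40 at the transition state and a C1-S8 bond order of 0.31. The four carbons that become the diene carry a C5-C7 bond order of 1.27, a C9-C1 bond order of 1.42 and a C7-C9 bond order of 1.45.

What about charge? Watch each atom at both points of the path. For the sulfur atom the calculation has a charge of 1.90 e on S8 at the reactant end of the path and a charge of 1.52 e on S8 at the transition state. The carbon at the methyl end has a charge of -0.28 e on C5 at the reactant end of the path and a charge of -0.18 e on C5 at the transition state. The methylene carbon has a charge of -0.44 e on C1 at the reactant end of the path and a charge of -0.31 e on C1 at the transition state.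

One more view of the saddle comes from the motion that carries the molecule across it. In that motion, C5-S8 makes up 40% of the stretching of the two breaking bonds in the imaginary mode, and C1-S8 makes up 60% of the stretching of the two breaking bonds in the imaginary mode.

So how far have the two bonds travelled by the top of the climb? C5-S8 has covered 47% of the way to its product bond order at the transition state, and C1-S8 has covered 59% of the way to its product bond order. The two breaking bonds have made 53% of their change in bond order on average. Along the path the bonds change in one stage. The blind forecast that the transition state would be early does not hold: this is a central transition state.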